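What does a forecaster think first on seeing `C[CH2:3][S:9][S@:8](C(F)(F)F)=[O:7]>>C[CH:3]=[S:9].FC(F)(F)[S:8][OH:7]`? The forecaster reasoned that O7 would reach back over the sulfur-sulfur linkage and pluck H3 from C3 through a ring of five atoms.

What can be read off the drawing? C3 carries a methyl group, S9 and H3. S9 is joined to S8, and S8 bears O7 and the trifluoromethyl group. On the right stand `C[CH:3]=[S:9]` and `[OH:7][S:8]C(F)(F)F`. H3-O7 forms, and H3-C3 and S9-S8 break, while C3-S9 rises to a double bond and S8-O7 drops to a single bond.

As drawn, from left to right, this step is a syn elimination of a thiosulfinate over five centres, giving a thiocarbonyl compound and a sulfenic acid.

How high would the barrier be? The forecaster began from the analogous elimination from a sulfoxide and expected this one to cost less. It argued that a sulfur-sulfur bond would be long and weak and would cost less to cleave than a carbon-sulfur bond. It reasoned that the trifluoromethyl group on S8 would stabilise the negative character developing there. It thought that the same group would also make O7 a poorer base and offset part of the gain. The methyl group on C3 should lend the emerging thiocarbonyl slight stabilisation. The forecaster concluded that the barrier would stay below that of a simple sulfoxide elimination.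

What would the transition state look like? The forecaster pictured H3 in transit between C3 and O7 with H3-C3 stretched from its equilibrium value. It expected S9-S8 to be elongated substantially without being severed. The transition state as a whole should sit near the middle of the path.

How far has H3 left C3 in the calculation? The optimised reactant has H3-C3 measuring 1.11 Å at the reactant end of the path. The optimised transition state has H3-C3 measuring 1.36 Å at the transition state.

The forecast of 1.38 Å for H3-C3 was 0.02 Å too long, which counts as a hit.

The sulfur-sulfur linkage is the next question, and its two structures show S9-S8 measuring 2.19 Å at the reactant end of the path and S9-S8 measuring 2.60 Å at the transition state.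

The forecast of 2.55 Å for S9-S8 was 0.05 Å too short, which counts as a hit.

What of the bond that H3 is making? H3-O7 is the one bond that forms. Its distances are H3-O7 measuring 1.24 Å and H3-O7 measuring 0.99 Å at the product end of the path.

How high is the climb to that structure? Unless something else is named, an energy here is an electronic energy at ωB97X-D/def2-TZVP on geometries from B3LYP-D3(BJ)/def2-SVP in the gas phase and a barrier is counted from the minimum at the reactant end of the path. One set of structures, the saddle point and the minima on both sides as optimised at B3LYP-D3(BJ)/def2-SVP, gives a barrier in electronic energy above the minimum at the reactant end of the path in the gas phase of 16.6 kcal/mol at B3LYP-D3(BJ)/def2-SVP, 26.4 kcal/mol at M06-2X/def2-TZVP, 17.2 kcal/mol at PBE0-D3(BJ)/def2-SVP, 25.7 kcal/mol at PBE0-D3(BJ)/def2-TZVP and 29.0 kcal/mol at ωB97X-D/def2-TZVP. The blind forecast of 27.0 kcal/mol for the barrier in electronic energy above the minimum at the reactant end of the path at ωB97X-D/def2-TZVP//B3LYP-D3(BJ)/def2-SVP in the gas phase was 2.0 kcal/mol too low, which counts as a hit.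

Where does the step end in energy? The calculation arrives at a reaction energy of 8.1 kcal/mol at ωB97X-D/def2-TZVP//B3LYP-D3(BJ)/def2-SVP in the gas phase, in electronic energy, between the minima at the two ends of the path.

What happens to the charges on the atoms that lose a partner? The bond orders are of Wiberg's kind, in the IAO basis and the charges are IAO charges, at B3LYP-D3(BJ)/def2-SVP. The hydrogen goes from a charge of 0.16 e on H3 at the reactant end of the path to a charge of 0.24 e on H3 at the transition state. The sulfur attached to C3 goes from a charge of -0.07 e on S9 at the reactant end of the path to a charge of -0.01 e on S9 at the transition state.

How far have the bonds come at the transition state? The hydrogen in transit has H3-C3 with a bond order of 0.44 and H3-O7 with a bond order of 0.44. At the transition state, H3-O7 and H3-C3 are about equally far along. The sulfur-sulfur linkage stands with S9-S8 with a bond order of 0.38 at the transition state. The bond order of S9-S8 at the transition state, 0.38, is smaller than that of H3-C3, 0.44, and H3-C3 and S9-S8 are about equally far along at the transition state. The two bonds that keep their atoms show C3-S9 with a bond order of 1.38 at the transition state and S8-O7 with a bond order of 1.11.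

What is the look of the whole? On average the three forming and breaking bonds stand at 52% of their change in bond order. The structure carries a synchronicity of 0.97 at the transition state. Along the path the bonds change in one stage. The blind forecast that the transition state would be central holds: the saddle point is central.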